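In `C[c:9]1nc[cH:2][n:7][n:3]1.c1cncc([C:5]#[CH:4])c1>>C[c:9]1nc[cH:2][cH:4][c:5]1-c1cccnc1.[N:7]#[N:3]`, C9 of the triazine carries a methyl group and sits next to N3, while C2 carries a hydrogen and sits next to N7. On the alkyne, C5 carries the pyridine ring and C4 carries a hydrogen. N3 and N7 are bonded to each other in the triazine. The drawing pairs the methyl-bearing carbon with the pyridine-bearing carbon in the new bond C9-C5, and it pairs the two hydrogen-bearing carbons in the new bond C2-C4. C9-N3 and N7-C2 break, and N3 and N7 leave as dinitrogen. What stays behind is a pyridine with the methyl group and the second pyridine ring on neighbouring carbons.

How high is the pass between the starting materials and the products? How much does the quoted height depend on the kind of energy behind it? And where does the step end?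

As drawn, from left to right, this step is a Diels-Alder reaction of a triazine or pyridazine with an alkyne in which dinitrogen leaves in the same kinetic step. From the saddle point the path followed at this level leads down to the aromatic ring and dinitrogen and passes the bicyclic adduct's geometry without stopping at a minimum.

Before any height, the ground rules: unless something else is named, an energy here is an electronic energy at ωB97M-V/def2-TZVP on geometries from B3LYP-D3(BJ)/def2-SVP in the gas phase and a barrier is counted from the separated molecules. For the saddle point, the plain starting figure is a barrier that comes to 24.5 kcal/mol above the separated molecules, in electronic energy at ωB97M-V/def2-TZVP//B3LYP-D3(BJ)/def2-SVP in the gas phase. The next entry on the ladder is a barrier that comes to 25.2 kcal/mol above the separated molecules, in electronic energy with zero-point energy at ωB97M-V/def2-TZVP//B3LYP-D3(BJ)/def2-SVP in the gas phase. Going from electronic energy to electronic energy with zero-point energy at B3LYP-D3(BJ)/def2-SVP in the gas phase moves the barrier, counted from the separated molecules, by 0.7 kcal/mol: the two values count as about the same. Then comes a barrier that comes to 24.7 kcal/mol above the separated molecules, in enthalpy at ωB97M-V/def2-TZVP//B3LYP-D3(BJ)/def2-SVP in the gas phase. Going from electronic energy to enthalpy at B3LYP-D3(BJ)/def2-SVP in the gas phase moves the barrier, counted from the separated molecules, by 0.2 kcal/mol: the two values count as about the same.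

The ladder now reaches free energy, with a barrier that comes to 38.5 kcal/mol above the separated molecules, in free energy (harmonic, 1 atm) at ωB97M-V/def2-TZVP//B3LYP-D3(BJ)/def2-SVP in the gas phase. Going from electronic energy to free energy (harmonic, 1 atm) at B3LYP-D3(BJ)/def2-SVP in the gas phase raises the barrier, counted from the separated molecules, by 14.0 kcal/mol.

The treatment of low modes after Grimme gives each vibration an entropy between that of a harmonic oscillator and that of a free rotor, nearer the rotor the softer the vibration, and it leaves zero-point energy and enthalpy harmonic. With that treatment, the saddle point stands at a barrier that comes to 39.3 kcal/mol above the separated molecules, in free energy (low modes after Grimme, 1 atm) at ωB97M-V/def2-TZVP//B3LYP-D3(BJ)/def2-SVP in the gas phase.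

A change of standard state gives one more figure for the harmonic treatment, a barrier that comes to 36.6 kcal/mol above the separated molecules, in free energy (harmonic, 1 M) at ωB97M-V/def2-TZVP//B3LYP-D3(BJ)/def2-SVP in the gas phase. The low-mode treatment has its counterpart in a barrier that comes to 37.4 kcal/mol above the separated molecules, in free energy (low modes after Grimme, 1 M) at ωB97M-V/def2-TZVP//B3LYP-D3(BJ)/def2-SVP in the gas phase.

The step has a -94.9 kcal/mol reaction energy between the minima at the two ends of the path, in electronic energy at ωB97M-V/def2-TZVP//B3LYP-D3(BJ)/def2-SVP in the gas phase. The calculation gives a -91.4 kcal/mol reaction energy between the minima at the two ends of the path, in electronic energy at B3LYP-D3(BJ)/def2-SVP in the gas phase.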